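`C[C@@:6]1(c2ccncc2)[CH2:3][CH:7]=[N:2]1>>C/[C:6](c1ccncc1)=[N:2]\[CH:7]=[CH2:3]`

`CO[C@:6]1(C)[CH2:3][CH:7]=[N:2]1>>CO/[C:6](C)=[N:2]/[CH:7]=[CH2:3]`

The two reactions drawn here belong to one class: read from left to right, each is a four-electron ring opening of a 1-azetine.

What stays the same in both reactions is the ring and the way it opens. Each reactant is a four-membered ring of three carbon atoms and one nitrogen atom. Going round it, N2 carries a double bond to C7, C7 is joined to the methylene carbon C3, C3 is joined to the quaternary carbon C6, and C6 is bonded back to N2. C6 also bears a methyl group in both the 4-pyridyl member and the methoxy member. In each member C3-C6 breaks, and the ring opens there. In the same step C3-C7 rises to a double bond, N2-C6 rises to a double bond, and C7-N2 drops to a single bond. The one group that differs is the second substituent on C6: a pyridine ring joined through the carbon opposite its nitrogen in the 4-pyridyl member, a methoxy group joined through its oxygen in the methoxy member. This group stands directly on a reacting atom, the carbon whose bond to C3 is lost. Each product is an open chain: the terminal methylene carbon C3 is double-bonded to C7, C7 is singly bonded to N2, and N2 is double-bonded to C6, which keeps the methyl group and the varied group.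

Every barrier below is computed at B3LYP-D3(BJ)/def2-SVP in the gas phase; one set of geometries, from B3LYP-D3(BJ)/def2-SVP, serves both kinds of energy, and the harmonic frequencies come from there too; a gap is called only where it is larger than 1.0 kcal/mol; the zero of both barriers is the reactant at its lowest located minimum; the free energies are for 298.15 K, each molecule taken as an ideal gas at 1 atm. The 4-pyridyl member's barrier stands at 31.6 kcal/mol and the methoxy member's at 22.5 kcal/mol in electronic energy: the methoxy member has the lower barrier, by 9.1 kcal/mol. The 4-pyridyl member comes to a barrier of 30.3 kcal/mol in free energy, the methoxy member to one of 21.0 kcal/mol, a gap of 9.3 kcal/mol with the methoxy member as the lower. Between electronic energy and free energy the two barriers move by -1.3 kcal/mol (the 4-pyridyl member) and -1.5 kcal/mol (the methoxy member); the methoxy member's barrier less the 4-pyridyl member's makes a gap of -9.1 kcal/mol before the change and of -9.3 kcal/mol after, a move of 0.2 kcal/mol. Among 399 counted pairs that 336 reactions of the class form, the sizes of the moves have these medians: 1.6 kcal/mol for a barrier, 0.3 kcal/mol for a gap; for eight of ten gaps the move is 0.7 kcal/mol or less; counted over the 266 pairs whose gap is called in electronic energy: the same order in free energy in 251, the other order in none, too close to call in 15; this pair is among those counted. Turning to a further pair of the class, the gap in free energy is estimated as the gap in electronic energy, plus or minus 0.7 kcal/mol in eight cases of ten; against a gap's 0.3 kcal/mol, a barrier's own median move is 1.6 kcal/mol: twice as much or more; the 0.7 kcal/mol comes from the spread of the gaps' moves and says nothing of the error of the harmonic treatment. This pair's own move of the gap, 0.2 kcal/mol, lies within the 0.7 kcal/mol that covers eight cases of ten; the order of the two holds, with the methoxy member the lower in electronic energy as in free energy.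

How often such an estimate holds was counted on some computed cases of the class; for further cases it may hold less often.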